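`O[CH:1]=[O:9].C=[C:3](C)[NH:6]N`

Four atoms make the ring in which the bonds change: C1, O9, C3 and N6. I start from them and write the step down. The reaction as drawn is `O[CH:1]=[O:9].C=[C:3](C)[NH:6]N>>C=[C:3](C)[O:9][CH:1](O)[NH:6]N`.

On the left, C1 carries a hydroxyl group and a hydrogen, and it is double-bonded to O9. In the other molecule, C3 carries a methylene end and a methyl group, and it is joined to N6. N6 carries a hydrogen and an amino group. Now the right side. O9 bridges C1 and C3. C1 holds the hydroxyl group and N6. The methylene end and the methyl group stay on C3, and the amino group stays on N6.

I list the changes. N6-C1 forms. C3-O9 forms. N6-C3 breaks. C1-O9 drops to a single bond. That makes two bonds formed, one broken and one dropping to a single bond, all in the same ring. The nitrogen on C3 is swapped for an oxygen, and the acid's carbon picks up that nitrogen.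

Three things are open. Where does the transition state lie? How high is it? Do the bonds change together or one after the other? I settle my terms and then walk the path from the reactant end.

The level is B3LYP-D3(BJ)/def2-SVP in the gas phase and the energies are given in electronic energy, unless something else is named; a barrier is counted from the complex of the two partners. The bond orders are of Wiberg's kind, in the IAO basis and the charges are IAO charges.

I take a point at the foot of the stretch. Three things are worth watching: the gap between N6 and C1, the gap between C3 and O9, and the bond N6-C3 itself. 1% into the stretch of the path in which the bonds change, the electronic energy at B3LYP-D3(BJ)/def2-SVP in the gas phase stands at 9.5 kcal/mol above the complex of the two partners; N6-C1 is 2.19 Å long (bond order 0.16), C3-O9 is 2.68 Å long (0.00), N6-C3 is 1.41 Å long (1.06).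

Next, the order of events. I compare the bonds pair by pair, and the two new bonds come up for comparison now. Along the path C3-O9 lags behind N6-C1. Now the new bond on C1 and the bond that breaks. Along the path N6-C1 changes before N6-C3. And the pair that remains? Along the path C3-O9 and N6-C3 change together. I want a place on the path for each bond. N6-C1 is half changed at 34% of the stretch of the path in which the bonds change. C3-O9 is half changed at 65% of that stretch, and N6-C3 is half changed at 66% of that stretch.

Now the top of the path. Where does the transition state lie? The transition state comes at 66% of that stretch. Judged by how far the bond changes have come, the transition state is late. How high is that pass? The height I note is a barrier in electronic energy above the complex of the two partners at B3LYP-D3(BJ)/def2-SVP in the gas phase that comes to 60.6 kcal/mol. Beside it I place a barrier in electronic energy above the complex of the two partners at ωB97M-V/def2-TZVP//B3LYP-D3(BJ)/def2-SVP in the gas phase that comes to 58.7 kcal/mol.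

Which bond has come how far at that saddle? I take the new bonds and then the breaking one. At the transition state, N6-C1 is further along than C3-O9. At the transition state, N6-C3 is less advanced than N6-C1. C3-O9 and N6-C3 are about equally far along at the transition state.

I go back to the ring at that same point and look at the same two gaps and the same bond. 66% into the stretch of the path in which the bonds change, the electronic energy at B3LYP-D3(BJ)/def2-SVP in the gas phase stands at 60.6 kcal/mol above the complex of the two partners; N6-C1 is 1.51 Å long (bond order 0.86), C3-O9 is 1.79 Å long (0.50), N6-C3 is 1.81 Å long (0.56). One check remains. The point at 66% of that stretch is not the path's end: its energy stands 48.6 kcal/mol above the minimum at the product end of the path. The step as a whole has a 12.0 kcal/mol reaction energy in electronic energy between the minima at the two ends of the path at B3LYP-D3(BJ)/def2-SVP in the gas phase.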